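I start where the forecaster started. The forecaster thought of a shift of a ring carbon from one neighbour to the next. I check that against the drawing before I go on.

The reactant is `C[C:4]1([C-:5]=[NH2+:8])ON=[C:3]1N`. It is a ring of four atoms: C4, an oxygen, a nitrogen, and C3. C4 carries a methyl group and the exocyclic carbon C5. C5 is drawn with a negative formal charge and a double bond to N8, which is drawn with the positive one. C3 carries an amino group and is doubly bonded to the ring nitrogen. The product is `C[c:4]1on[c:3](N)[c:5]1[NH2:8]`. It is a ring of five atoms, and C5 now sits in it, between C4 and C3.

So what must happen? C3-C5 forms. C3-C4 breaks. C3, C4 and C5 are the three reacting atoms, and they make a ring of three at the saddle point. I commit to that picture.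

Now the forecaster's reasoning toward the barrier. The forecaster pictured C5 as a carbene carbon fed by the lone pair of N8. It reasoned that this nitrogen would steady the carbene and that the barrier should therefore stand above that of a bare carbene. It also expected the small ring and the aromatic product to pull the other way. The forecaster judged C3 to be a good migrating group. From these opposing pulls it guessed its barrier.

Then the position of the saddle point. The forecaster expected a large release of energy, and it reasoned that the transition state should therefore come early. C3 would have moved only part of the way toward C5. The forecaster pictured C3 bridging the two carbons, and it expected C3-C4 to be moderately stretched. The new contact C3-C5 should, in its view, still be long.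

That is the forecast. Now I turn to the geometry.

Where does C3 sit at the saddle point? The calculation gives C3-C5 at 1.81 Å and C3-C4 at 1.69 Å at the transition state. For reference, the old bond begins as a C3-C4 distance of 1.51 Å at the reactant end of the path. The new one ends as a C3-C5 distance of 1.44 Å at the product end of the path.

How far have the bonds changed? I need a convention here: bond orders are Wiberg bond orders in the IAO basis and charges are IAO charges, at B3LYP-D3(BJ)/def2-SVP. With it, the calculation gives C3-C5 with a bond order of 0.48 at the transition state and C3-C4 with a bond order of 0.59. In terms of progress, on average the two forming and breaking bonds stand at 39% of their change in bond order. On the pair, C3-C5 and C3-C4 are about equally far along at the transition state. The two flanking bonds take part as well: the calculation gives C5-N8 with a bond order of 1.35 at the transition state and C4-C5 with a bond order of 1.28. On the course of the path, the path has a single stage.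

What about the charge on C5, the carbon drawn as an anion? The calculation gives C5 with a charge of -0.13 e at the reactant end of the path, and then C5 with a charge of -0.13 e at the transition state.

Now I need energies, and a convention comes with them: the level is M06-2X/def2-TZVP//B3LYP-D3(BJ)/def2-SVP in the gas phase and the energies are given in electronic energy, unless something else is named; a barrier is counted from the minimum at the reactant end of the path. How high is the climb? The calculation gives a 17.9 kcal/mol barrier in electronic energy above the minimum at the reactant end of the path at M06-2X/def2-TZVP//B3LYP-D3(BJ)/def2-SVP in the gas phase. I check the other functionals too: on this one geometry the barrier in electronic energy above the minimum at the reactant end of the path in the gas phase comes to 18.5 kcal/mol at B3LYP-D3(BJ)/def2-SVP, 19.7 kcal/mol at ωB97M-V/def2-TZVP and 17.9 kcal/mol at M06-2X/def2-TZVP. And where does the path end? The calculation gives a reaction energy of -76.3 kcal/mol in electronic energy between the minima at the two ends of the path at M06-2X/def2-TZVP//B3LYP-D3(BJ)/def2-SVP in the gas phase.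

I go through the guesses one by one. On the height: the blind forecast of 15.0 kcal/mol for the barrier in electronic energy above the minimum at the reactant end of the path at M06-2X/def2-TZVP//B3LYP-D3(BJ)/def2-SVP in the gas phase came out 2.9 kcal/mol too low. On the place of the saddle point along the path: the blind forecast that the transition state would be early holds: the saddle point is early. On the new contact: the blind forecast of 2.05 Å for C3-C5 at the transition state came out 0.24 Å too long. On the old bond: the forecast of 1.80 Å for C3-C4 came out 0.11 Å too long, which counts as a hit.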